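Notes to self on one saddle point and its many barriers. In `C[N+:8](=[CH2:4])[N-:7]C(=O)C(F)(F)F` the methylene carbon C4 sits on N8, which carries a methyl group and the formal plus charge. Next to N8 stands N7, with the formal minus charge and a trifluoroacetyl group. In `CN(C)C(=O)[C:1]#[CH:2]` the alkyne has a dimethylamide group on C1, and C2 is the terminal carbon with its hydrogen. The product as drawn is `CN(C)C(=O)[C:1]1=[CH:2][CH2:4][N:8](C)[N:7]1C(=O)C(F)(F)F`. C4-C2 forms and N7-C1 forms, so a five-membered ring closes through C1, C2, C4, N8 and N7. In that ring C4-N8 drops to a single bond and C2-C1 drops to a double bond.

As drawn, from left to right, this step is a 1,3-dipolar cycloaddition of an azomethine imine to an alkyne.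

How high is the climb to the saddle point? Which kind of energy do I mean when I write that number down, and from which zero do I count it? For everything below, energies are given in electronic energy at ωB97M-V/def2-TZVP//B3LYP-D3(BJ)/def2-SVP in the gas phase and a barrier is counted from the separated molecules, unless something else is named. The saddle point of this step sits at a barrier that comes to 9.9 kcal/mol in electronic energy above the separated molecules at ωB97M-V/def2-TZVP//B3LYP-D3(BJ)/def2-SVP in the gas phase.

Now I walk through the kinds of energy, one at a time, keeping the same saddle point and the same zero. Zero-point energy comes next, and with it the step has a barrier that comes to 10.8 kcal/mol in electronic energy with zero-point energy above the separated molecules at ωB97M-V/def2-TZVP//B3LYP-D3(BJ)/def2-SVP in the gas phase. The enthalpy of activation is the difference in enthalpy between the saddle point and the starting point, so it includes zero-point energy, thermal energy and the pressure-volume term. For this kind the step has a barrier that comes to 10.4 kcal/mol in enthalpy above the separated molecules at ωB97M-V/def2-TZVP//B3LYP-D3(BJ)/def2-SVP in the gas phase.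

Free energy is the next rung, and the harmonic treatment brings a barrier that comes to 24.9 kcal/mol in free energy (harmonic, 1 atm) above the separated molecules at ωB97M-V/def2-TZVP//B3LYP-D3(BJ)/def2-SVP in the gas phase. The treatment of the low modes is the next choice, and here the step has a barrier that comes to 25.5 kcal/mol in free energy (low modes after Grimme, 1 atm) above the separated molecules at ωB97M-V/def2-TZVP//B3LYP-D3(BJ)/def2-SVP in the gas phase. The standard state remains. The harmonic count then comes out as a barrier that comes to 23.0 kcal/mol in free energy (harmonic, 1 M) above the separated molecules at ωB97M-V/def2-TZVP//B3LYP-D3(BJ)/def2-SVP in the gas phase. With the low modes treated as before, the step shows a barrier that comes to 23.6 kcal/mol in free energy (low modes after Grimme, 1 M) above the separated molecules at ωB97M-V/def2-TZVP//B3LYP-D3(BJ)/def2-SVP in the gas phase.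

All of these stand on the separated molecules as their zero. The two partners can also form a complex, and that gives a zero of its own. From that complex the step shows a barrier that comes to 16.0 kcal/mol in electronic energy above the complex of the two partners at ωB97M-V/def2-TZVP//B3LYP-D3(BJ)/def2-SVP in the gas phase. The free-energy count from the same zero gives a barrier that comes to 18.9 kcal/mol in free energy (harmonic, 1 M) above the complex of the two partners at ωB97M-V/def2-TZVP//B3LYP-D3(BJ)/def2-SVP in the gas phase.

How far apart do the two zeros lie? Counted from the complex of the two partners the barrier in electronic energy at B3LYP-D3(BJ)/def2-SVP in the gas phase is 10.3 kcal/mol higher than counted from the separated molecules. One caution: in a basis of this size each partner borrows the other's basis functions once the two are close, which lowers the complex and the transition state by a few kcal/mol against the separated molecules (basis-set superposition).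

Where does the step lead, once the ring is closed? The step has a reaction energy that comes to -47.5 kcal/mol in electronic energy between the minima at the two ends of the path at B3LYP-D3(BJ)/def2-SVP in the gas phase. It also has a reaction energy that comes to -49.6 kcal/mol in electronic energy between the minima at the two ends of the path at ωB97M-V/def2-TZVP//B3LYP-D3(BJ)/def2-SVP in the gas phase.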